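The forecaster thought at once of an allyl group walking from oxygen to carbon. The starting material is `[CH2:5]=[CH:11][CH2:6][O:9][c:4]1cc[c:3]([N+](=O)[O-])[cH:7][cH:2]1`, an allyl ether of a benzene ring that carries a nitro group opposite the oxygen. The product is `[CH2:6]=[CH:11][CH2:5][C@@H:2]1[CH:7]=[C:3]([N+](=O)[O-])C=C[C:4]1=[O:9]`, a ring ketone with the allyl group on the carbon next to the carbonyl. Reading the two drawings side by side, O9-C6 breaks and C2-C5 forms. The allyl double bond moves along the chain: C11-C5 drops to a single bond, and C6-C11 rises to a double bond. C4-O9 rises to a double bond as well. The six reacting atoms O9, C6, C11, C5, C2 and C4 close a ring at the transition state, and the shape asked about is the boat.

The forecaster reasoned that the ring would give up its benzene-type stabilisation in this step, and that this cost should make the climb more demanding than for an open-chain allyl vinyl ether. It thought the nitro group would pull some electron density away from C2, but that its new conjugation with the enone of the product should offset this. The forecaster expected its net effect on the barrier to be a slight increase at the very outside. The forecaster argued that the boat arrangement would put the allyl fragment eclipsed over the ring fragment, and that this should place it above the chair form. On the geometry, the forecaster held that rearrangements of this kind should move their two bonds fairly evenly. It expected the breaking carbon-oxygen bond to be clearly stretched and the forming carbon-carbon bond to be somewhat longer still. The forecaster concluded that the transition state would be central.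

Now to what the calculation gives, starting with distances. The ether link begins with O9-C6 measuring 1.43 Å at the reactant end of the path, and the new link ends with C2-C5 measuring 1.57 Å at the product end of the path. Between them, the saddle point shows C2-C5 at 2.26 Å and O9-C6 at 2.25 Å at the transition state. It carries a single imaginary frequency of 325i cm-1, and within that motion C2-C5 makes up 58% of the stretching of the two forming and breaking bonds in the imaginary mode.

How far has each bond come by then? A word on definitions is needed here: charges are IAO charges and bond orders are Wiberg bond orders in the IAO basis, at B3LYP-D3(BJ)/def2-SVP. The calculation gives a bond order of 0.22 for O9-C6 at the transition state and a bond order of 0.34 for C2-C5. Expressed as progress, O9-C6 has made 77% of its change in bond order, while C2-C5 has made 37% of its change in bond order. By this measure, the two bonds move less evenly than the forecaster expected. As for the sequence, along the path O9-C6 changes before C2-C5. Averaged over the pair, the two forming and breaking bonds have made 57% of their change in bond order on average at the transition state. The path itself is simple: the path has a single stage.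

The bonds around the six-membered array tell of the same reshuffling. In the allyl part the calculation finds a bond order of 1.55 for C6-C11 at the transition state and a bond order of 1.41 for C11-C5. On the ring side it finds a bond order of 1.51 for C4-O9 and a bond order of 1.15 for C2-C4.

What happens to the charge on the oxygen as the allyl group leaves it? The calculation puts -0.32 e on O9 at the reactant end of the path and -0.45 e on O9 at the transition state. For the carbon it lets go of, there is -0.04 e on C6 at the reactant end of the path and then -0.15 e on C6 at the transition state.

That leaves the energies, and the convention comes with them: unless something else is named, an energy here is an enthalpy at ωB97X-D/def2-TZVP on geometries from B3LYP-D3(BJ)/def2-SVP in the gas phase, and a barrier is counted from the minimum at the reactant end of the path. The climb to the boat saddle point comes out as a barrier of 42.6 kcal/mol in enthalpy above the minimum at the reactant end of the path at ωB97X-D/def2-TZVP//B3LYP-D3(BJ)/def2-SVP in the gas phase. Across the whole step the calculation gives a reaction energy of 12.6 kcal/mol in enthalpy between the minima at the two ends of the path at ωB97X-D/def2-TZVP//B3LYP-D3(BJ)/def2-SVP in the gas phase.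

The guesses can now be taken one by one. On the height of the climb: the blind forecast of 36.0 kcal/mol for the barrier in enthalpy above the minimum at the reactant end of the path at ωB97X-D/def2-TZVP//B3LYP-D3(BJ)/def2-SVP in the gas phase came out 6.6 kcal/mol too low. On the new carbon-carbon contact: the blind forecast of 2.20 Å for C2-C5 at the transition state came out 0.06 Å too short, which counts as a hit. On the departing ether link: the forecast of 1.97 Å for O9-C6 came out 0.28 Å too short. On where the saddle point lies along the way: the blind forecast that the transition state would be central holds: this is a central transition state.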